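`[BH3-:1][NH3+:3].CCC[C:8](C1CC1)=[O:9]`

Exam question: follow the reaction of the two drawn molecules along its path, and state where its transition state lies, how high its barrier stands and whether its bonds change together or one after the other.

In one molecule, boron B1 and nitrogen N3 are bonded to each other; B1 carries H1 and two further hydrogens, N3 carries H3 and two further hydrogens, with a formal negative charge on B1 and a formal positive charge on N3. In the other molecule, carbon C8 is double bonded to O9 and bears a propyl chain and a cyclopropyl ring. The reaction as drawn is `[BH3-:1][NH3+:3].CCC[C:8](C1CC1)=[O:9]>>[BH2:1][NH2:3].CCC[C@@H:8](C1CC1)[OH:9]`. As drawn, from left to right, this step is a transfer of two hydrogens from an amine borane to a carbonyl group.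

In the drawing, H1 moves from B1 to C8 and H3 moves from N3 to O9. H3-O9 forms, H1-C8 forms, H3-N3 breaks, B1-H1 breaks, and C8-O9 drops to a single bond. On the product side, C8 carries the propyl chain, the cyclopropyl ring, the former H1 and O9, and O9 carries the former H3; B1 and N3 stay bonded to each other, with two hydrogens on each and no formal charges. The drawing settles which bonds change; it leaves open where the transition state lies, how high it stands and how the bonds change relative to one another.

For the numbers along the path, energies are given in electronic energy at B3LYP-D3(BJ)/def2-SVP in the gas phase, unless something else is named, and a barrier is counted from the complex of the two partners. For the bonds, the charges are IAO charges and the bond orders are of Wiberg's kind, in the IAO basis.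

Take the atoms H3 and H1 with their bonds to N3, O9, B1 and C8: at 2% of the stretch of the path in which the bonds change the electronic energy at B3LYP-D3(BJ)/def2-SVP in the gas phase is 6.9 kcal/mol above the complex of the two partners, with H3-O9 at 1.65 Å (bond order 0.11), H1-C8 at 2.04 Å (0.05), H3-N3 at 1.04 Å (0.79), B1-H1 at 1.22 Å (0.91).

Where does the transition state lie? The transition state lies at 39% of the stretch of the path in which the bonds change. How high does it stand? The calculation finds a barrier in electronic energy above the complex of the two partners at B3LYP-D3(BJ)/def2-SVP in the gas phase that comes to 14.9 kcal/mol. Beside it stands a barrier in electronic energy above the complex of the two partners at ωB97M-V/def2-TZVP//B3LYP-D3(BJ)/def2-SVP in the gas phase that comes to 18.4 kcal/mol.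

How far have the four bonds come there? The four forming and breaking bonds have made 40% of their change in bond order at the transition state, on average: by that measure (under 40% early, over 60% late) it is central; where it lies on the way, in per cent of the stretch, is another measure.

Do H3-O9 and H3-N3 change together or one after the other? Along the path H3-O9 and H3-N3 change together. And how do B1-H1 and H1-C8 stand to each other at the transition state? B1-H1 and H1-C8 are about equally far along at the transition state. The path has a single stage.

Back at H3 and H1, at 99% of the stretch of the path in which the bonds change the electronic energy at B3LYP-D3(BJ)/def2-SVP in the gas phase is 3.7 kcal/mol below the complex of the two partners, with H3-O9 at 0.97 Å (bond order 0.80), H1-C8 at 1.11 Å (0.86), H3-N3 at 1.95 Å (0.07), B1-H1 at 1.91 Å (0.07). The point at 99% of that stretch is not the path's end: its energy stands 3.5 kcal/mol above the minimum at the product end of the path. The calculation gives a -7.2 kcal/mol reaction energy in electronic energy between the minima at the two ends of the path at B3LYP-D3(BJ)/def2-SVP in the gas phase.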